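`C[C@H:5](c1ccccc1)/[CH:6]=[CH:1]\[CH:4]=[CH2:7]>>C/[C:5](c1ccccc1)=[CH:6]/[CH:1]=[CH:4]\[CH3:7]`

`C[C@@H:5](F)/[CH:6]=[CH:1]\[CH:4]=[CH2:7]>>C/[C:5](F)=[CH:6]/[CH:1]=[CH:4]\[CH3:7]`

The two reactions shown share their class: either one, taken from left to right as drawn, is a [1,5]-sigmatropic hydrogen shift.

Same in the phenyl member and the fluoro member: a stretch of five chain carbons, running C5, C6, C1, C4, C7, with a methyl group on C5. Left-hand side of each: C5 is a saturated carbon holding H5, the double bonds stand at C6-C1 and C4-C7, and C7 is a methylene end. Right-hand side of each: C7 is a methyl end holding the former H5, and C5 carries no hydrogen. The bond changes are identical for the two members. H5-C7 forms and H5-C5 breaks. C5-C6 rises to a double bond, and C1-C4 rises to a double bond. C6-C1 drops to a single bond, and C4-C7 drops to a single bond. The one changed group is a phenyl ring in the phenyl member and a fluorine atom in the fluoro member. It is bonded directly to C5 on both sides, so it sits on an atom whose bonds change. On the left it shares C5 with H5 and the methyl group. On the right it stands on the doubly bonded C5, at the opposite end of the five-carbon stretch from C7.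

What is compared throughout is the electronic reaction energy in the gas phase; for both members the reaction energy is taken between the reactant and the product, each at its lowest located minimum, right-hand side less left-hand side; the structures of reactants and products were optimised once, at B3LYP-D3(BJ)/def2-SVP, and both levels use them; reaction energies are ranked with their signs, the more negative being the lower, and not ranked at 1.0 kcal/mol or less apart.

For the reaction energy at M06-2X/def2-TZVP the calculation returns -5.6 kcal/mol for the phenyl member and -6.7 kcal/mol for the fluoro member; the fluoro member's reaction energy is the lower of the two, by 1.1 kcal/mol.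

The reaction energies at ωB97M-V/def2-TZVP are -5.0 kcal/mol (the phenyl member) and -6.5 kcal/mol (the fluoro member): the fluoro member is lower in reaction energy by 1.5 kcal/mol.

The difference, the fluoro member's reaction energy less the phenyl member's, is itself a reaction energy: that of a formal exchange, the fluoro member's reaction run forwards and the phenyl member's run backwards.

From M06-2X/def2-TZVP to ωB97M-V/def2-TZVP, +0.6 kcal/mol is the shift of the phenyl member's reaction energy and +0.2 kcal/mol that of the fluoro member's; that takes the difference from -1.1 kcal/mol to -1.5 kcal/mol: a change of 0.4 kcal/mol.

In this class, where 146 pairs of 105 reactions are counted, the median shift of a reaction energy is 0.6 kcal/mol in size, the median change of a difference 0.2 kcal/mol; eight in ten differences change by 0.6 kcal/mol or less; ranking is possible at M06-2X/def2-TZVP for 65 pairs: at ωB97M-V/def2-TZVP the ranking comes out the same in 63, opposite in none, too close to call in 2; this pair was itself counted.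

Given a further pair from this class, no correction is applied: the difference at M06-2X/def2-TZVP is taken over at ωB97M-V/def2-TZVP, and eight times out of ten that misses by 0.6 kcal/mol or less; the lower member stays the lower in 63 of 65 pairs that can be ranked; for a single reaction energy the median shift is 0.6 kcal/mol, two times the difference's 0.2 kcal/mol or more; the accuracy of either level is not what these counts test.

Carried over unchanged, this pair's difference would be off by 0.4 kcal/mol, within the 0.6 kcal/mol allowed; and the fluoro member keeps the lower reaction energy from M06-2X/def2-TZVP to ωB97M-V/def2-TZVP.

How often such an estimate holds was counted on some computed cases of the class; for further cases it may hold less often.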